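I look at what sits on the reacting atoms in `COC(=O)[C@@]1(NC(C)=O)C[C@@H:3]2[N:5]=[N:6][C@H:8]1[CH:4]=[N:2]2>>COC(=O)[C@@]1(NC(C)=O)C[CH:3]=[N:2][CH:4]=[CH:8]1.[N:6]#[N:5]`. C8 is bonded to N6, to C4 and to a ring carbon. That ring carbon carries the ester group and the amide nitrogen. C3 is bonded to N5, to N2 and to a methylene carbon. N5 and N6 share a double bond, and this pair bridges C3 and C8. C4 and N2 share a double bond, and this pair bridges the same two carbons. The third bridge is the methylene carbon with its substituted neighbour. I have a bicycle with C3 and C8 as bridgeheads. Each ring of this bicycle has six atoms.

Now I commit to the bonds. C8-N6 breaks. N5-C3 breaks. N5 and N6 leave as dinitrogen, with N5-N6 rising to a triple bond. N2-C4 drops to a single bond. C8-C4 rises to a double bond. C3-N2 rises to a double bond. A single ring of six atoms remains. As drawn, from left to right, this step is a retro-Diels-Alder loss of dinitrogen from the bridged adduct of an azine and an alkene or allene.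

What would a forecaster make of this from the drawing alone? The forecaster reasoned that six electrons would move in a ring. The forecaster concluded that the motion would be a single continuous stage through one transition state. The forecaster reasoned that the very stable departing molecule and the conjugation gained in the ring would make the step an easy one. The forecaster expected C8-N6 to break before N5-C3 because electron density developing on C8 would find stabilisation through C4. N5-C3 was expected to lag in the same event. The forecaster expected a central transition state because the driving force would be large and the ring partly delocalised.

I leave the drawing now and go along the path. What follows is electronic energy at B3LYP-D3(BJ)/def2-SVP in the gas phase, with each barrier counted from the minimum at the reactant end of the path, wherever nothing else is named. The bond orders are of Wiberg's kind, in the IAO basis and the charges are IAO charges.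

I start the walk at C8-N6 and N5-C3. 1% into the stretch of the path in which the bonds change, the electronic energy at B3LYP-D3(BJ)/def2-SVP in the gas phase stands at 1.4 kcal/mol above the minimum at the reactant end of the path; C8-N6 is 1.59 Å long (bond order 0.87), N5-C3 is 1.54 Å long (0.89).

Where does the transition state lie? The transition state is reached at 25% of the stretch of the path in which the bonds change.

How high is the climb? The calculation gives a barrier of 10.0 kcal/mol in electronic energy above the minimum at the reactant end of the path at ωB97M-V/def2-TZVP//B3LYP-D3(BJ)/def2-SVP in the gas phase. On the path itself the climb comes out as a barrier of 6.7 kcal/mol in electronic energy above the minimum at the reactant end of the path at B3LYP-D3(BJ)/def2-SVP in the gas phase. The blind forecast of 27.0 kcal/mol for the barrier in electronic energy above the minimum at the reactant end of the path at B3LYP-D3(BJ)/def2-SVP in the gas phase lies 20.3 kcal/mol over the calculated value.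

Now the position of the saddle point. The blind forecast that the transition state would be central does not hold: early or late is judged here by the bond orders: on average the two breaking bonds have come 37% of their way at the transition state (early under 40%, late over 60%), which makes it early; the place on the way, in per cent of the stretch, is a second measure. The blind forecast that the path would run in one stage holds: along the path the bonds change in one stage.

Do C8-N6 and N5-C3 change together or one after the other? C8-N6 has made half of its change by 32% of the stretch of the path in which the bonds change, and N5-C3 has made half of its change by 35% of that stretch. The blind forecast that C8-N6 would change before N5-C3 along the path stays open: the calculation does not settle it.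

I watch N5-C3 and C8-N6 once more. 50% into the stretch of the path in which the bonds change, the electronic energy at B3LYP-D3(BJ)/def2-SVP in the gas phase stands at 1.7 kcal/mol below the minimum at the reactant end of the path; C8-N6 is 2.12 Å long (bond order 0.25), N5-C3 is 2.02 Å long (0.28). The point at 50% of that stretch is not the path's end: its energy stands 33.9 kcal/mol above the minimum at the product end of the path. For the whole step I end with a reaction energy of -35.6 kcal/mol in electronic energy between the minima at the two ends of the path at B3LYP-D3(BJ)/def2-SVP in the gas phase.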